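Look at this step with me: `n1c(CC(F)(F)F)[c:1]([Cl:4])c(C(NCc2ccc(C(C)(C)C)cc2)=O)n1C.C[S-:8]>>c1(ccc(C(C)(C)C)cc1)CNC(=O)c1n(nc(CC(F)(F)F)[c:1]1[S:8]C)C.[Cl-:4]`. What did the forecaster think first, seeing only these structures? The forecaster judged the chlorine-bearing carbon C1 of the pyrazole ring to be a poor site for anionic attack. The drawing shows an attack by an anionic nucleophile on a halogen-bearing aromatic carbon. Read the drawing yourself. The ring has five atoms, two of them nitrogen. C1 carries the chlorine, one ring neighbour carries the trifluoroethyl group, and the other carries the amide. C1-S8 forms and C1-Cl4 breaks.

Where could any activation come from? The forecaster reasoned that it would come only from the neighbouring amide carbonyl and from the inductive pull of the trifluoroethyl group and the ring nitrogens. It reasoned that neither ring nitrogen could accept the charge directly.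

What should the two bonds look like at the transition state? The forecaster argued that a ring poor at holding charge would force C1 to rehybridise substantially with both partners bound. The forecaster reasoned that sulfur as nucleophile and chloride as leaving group would be of comparable quality and that the transition state should be roughly balanced. You would then expect C1-Cl4 to be stretched and C1-S8 to stand beyond its final length.

And the height of the barrier? The forecaster pictured the thiolate held by the amide hydrogen, and it thought that only some of this binding would remain at the saddle point. The forecaster expected the two substituents beside C1 and the loss of the ring's aromatic character to add to the cost.

Now turn to the calculation. The measure is gas-phase free energy (low modes treated after Grimme, at 298 K and 1 atm), from the complex of the two partners. A neural network potential named OrbMol v2 yielded both geometries and energies.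

How high is the step, then? The calculation arrives at a 27.3 kcal/mol barrier. The blind forecast of 30.0 kcal/mol for the barrier lay 2.7 kcal/mol too high. The step as a whole comes to a -34.1 kcal/mol reaction energy, from the first minimum to the last, the products staying together as one complex. A single conformer and arrangement of the partners was followed, and a lower one is not ruled out.

Next, look inside the saddle point. GFN2-xTB yielded charges and Wiberg bond orders. What has happened to the charge? The methanethiolate has given up electron density at the saddle point, and the substrate has taken up electron density at the transition state. How far have the two bonds come? You can read C1-S8 with a bond order of 0.47 at the saddle and C1-Cl4 with a bond order of 0.81. That is less balanced than the forecaster expected, with C1 bound more fully to chlorine than to sulfur.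

Now the lengths, beginning with the incoming sulfur. The computed saddle point shows C1-S8 of length 2.24 Å at the transition state. The guess of 2.15 Å for C1-S8 lay 0.09 Å too short. In the product you find C1-S8 at 1.75 Å at the product end of the path.

What about the chlorine? The reactant has C1-Cl4 of length 1.71 Å at the path's reactant end. The saddle point has C1-Cl4 of length 1.88 Å at the saddle, and the guess of 2.22 Å for C1-Cl4 ended up 0.34 Å too long. The potential imitates ωB97M-V with def2-TZVPD. The energy of the saddle point was lowered by three tenths of a kcal/mol, to match DFT on steps of this kind.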